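`COC(=O)C[N+:1](=[CH2:6])[O-:3].COC(=O)OC[C:8]#[CH:7]`

Both reactions start from the same molecule, `COC(=O)C[N+:1](=[CH2:6])[O-:3]`, with its carbon-nitrogen double bond and its negatively charged oxygen O3, and both bring it up to a terminal triple bond, C7-C8. The chemistry drawn at the reacting atoms is the same too, here for the first partner: `COC(=O)C[N+:1](=[CH2:6])[O-:3].COC(=O)OC[C:8]#[CH:7]>>COC(=O)C[N:1]1[CH2:6][CH:7]=[C:8](COC(=O)OC)[O:3]1`. Two bonds form, C6-C7 and O3-C8, and a ring of five atoms closes through N1, C6, C7, C8 and O3. C6-N1 drops to a single bond, and C7-C8 ends as a double bond.

What I changed is one group on the alkyne partner. Swap `COC(=O)OC[C:8]#[CH:7]` for `c1coc(C[C:8]#[CH:7])n1`, and the methoxycarbonyloxy group gives way to an oxazol-2-yl group. Neither group stands on a reacting atom. Each hangs on the methylene carbon attached to C8, with that one carbon between it and C8.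

As someone choosing a partner, I have plain questions. Does a swap at that position reach the barrier at all? Does it touch the bond forming at C8, or the one at the other end of the triple bond?

For the energies, energies are given in electronic energy at ωB97M-V/def2-TZVP//B3LYP-D3(BJ)/def2-SVP in the gas phase and a barrier is counted from the separated molecules, unless something else is named. Turning to the barrier itself, from the methoxycarbonyloxy member to the oxazol-2-yl member the barrier in electronic energy above the separated molecules at ωB97M-V/def2-TZVP//B3LYP-D3(BJ)/def2-SVP in the gas phase goes up by 3.7 kcal/mol, from 5.4 kcal/mol to 9.1 kcal/mol.

Now the two transition states. For how far the bonds have come, bond orders are Wiberg bond orders in the IAO basis, at B3LYP-D3(BJ)/def2-SVP. Where on the path do these saddle points stand? In the calculation, the transition state is early in both members.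

The changed group hangs on the carbon attached to C8. The bonds to ask about are O3-C8 and then C6-C7. How far has each come, and how evenly do the two move? The two members are about the same in the mean share of their change in bond order that the two forming bonds have made, the share of its change in bond order that C6-C7 has made, the share of its change in bond order that O3-C8 has made and the synchronicity, all at the transition state.

The step ends at the ring, `COC(=O)CN1CC=C(COC(=O)OC)O1` for one partner and `COC(=O)CN1CC=C(Cc2ncco2)O1` for the other. How do the two ends compare? Computed from the relaxed molecules, the reaction energy in electronic energy between the separate, relaxed molecules of the two sides at ωB97M-V/def2-TZVP//B3LYP-D3(BJ)/def2-SVP in the gas phase for the methoxycarbonyloxy member, -57.5 kcal/mol, and that for the oxazol-2-yl member, -57.1 kcal/mol, are about the same.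

Finally, the method used to optimise the structures supplies its own pair of barriers: the barrier in electronic energy above the separated molecules at B3LYP-D3(BJ)/def2-SVP in the gas phase for the oxazol-2-yl member, 1.7 kcal/mol, is higher than that for the methoxycarbonyloxy member, -0.9 kcal/mol.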